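A: Start from the drawing, `C1[O:2][C@H:7]1[C:5]#[CH:3]`. C7 is a carbon of a three-membered ring that also holds O2 and a methylene carbon. On C7 sit the hydrogen H7 and the alkyne carbon C5, which carries the terminal C3.

B: And the product, `C([OH:2])[C-:7]=[C:5]=[CH+:3]`?

A: An open chain. The methylene carbon keeps O2, and O2 now bears the former H7. C7 has neither its hydrogen nor its oxygen and is drawn with a negative formal charge, C3 with a positive one. Read bond by bond: C7-O2 breaks, C7-H7 breaks and O2-H7 forms. O2, H7 and C7 make up a ring of three atoms at the transition state.

B: What would one expect from the structures alone?

A: The forecaster reasoned that two bonds are given up and only one new bond comes back. It thought the reverse reaction would need hardly any activation, so the barrier should sit just above the product energy. The forecaster concluded that the transition state would be late, with the ring bond essentially gone.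

B: And the sequence?

A: The forecaster pictured the ring bond and the bond from C7 to H7 loosening as electron density drains from C7. It thought the bond from O2 to H7 would form only once the hydrogen had swung across, so that C7-H7 would change before O2-H7. The forecaster inferred that ring opening and hydrogen transfer would not coincide, so the path should run in two stages through its one transition state.

B: Then walk the path. State the conventions beforehand.

A: For the energies, energies are given in electronic energy at B3LYP-D3(BJ)/def2-SVP in the gas phase, unless something else is named, and a barrier is counted from the minimum at the reactant end of the path. For the bonds, the bond orders are of Wiberg's kind, in the IAO basis.

B: Where do H7 and the ring bond stand on the way to the top?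

A: Look at the triangle of O2, H7 and C7: at 25% of the stretch of the path in which the bonds change the electronic energy at B3LYP-D3(BJ)/def2-SVP in the gas phase is 56.4 kcal/mol above the minimum at the reactant end of the path, with O2-H7 at 1.42 Å (bond order 0.16), C7-H7 at 1.19 Å (0.72), C7-O2 at 1.81 Å (0.73).

B: How high is the top itself?

A: The calculation finds a 65.1 kcal/mol barrier in electronic energy above the minimum at the reactant end of the path at B3LYP-D3(BJ)/def2-SVP in the gas phase. On the same geometries the second method gives a 68.3 kcal/mol barrier in electronic energy above the minimum at the reactant end of the path at ωB97M-V/def2-TZVP//B3LYP-D3(BJ)/def2-SVP in the gas phase.

B: And where on the path does it come?

A: The transition state comes at 37% of the stretch of the path in which the bonds change. As for H7 there, at the transition state, C7-H7 and O2-H7 are about equally far along.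

B: Next I would look beyond the top, at what remains between C7 and O2 once H7 sits on oxygen.

A: On the product side, at 74% of the stretch of the path in which the bonds change the electronic energy at B3LYP-D3(BJ)/def2-SVP in the gas phase is 54.5 kcal/mol above the minimum at the reactant end of the path, with O2-H7 at 0.97 Å (bond order 0.81), C7-H7 at 2.02 Å (0.04), C7-O2 at 2.01 Å (0.30). At this level, the drop from the top shows that the reverse reaction needs more activation than the forecaster guessed.

B: Now the verdicts. The height to begin with.

A: The blind forecast of 63.0 kcal/mol for the barrier in electronic energy above the minimum at the reactant end of the path at B3LYP-D3(BJ)/def2-SVP in the gas phase lies 2.1 kcal/mol under the calculated value.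

B: The place of the transition state?

A: On its position, the blind forecast that the transition state would be late does not hold: judged by how far the bond changes have come, the transition state is central.

B: How is the path divided?

A: Concerning the shape of the path: the forecast that the path would run in two stages does not hold: along the path the bonds change in one stage.

B: That leaves the two bonds to H7.

A: Turning to their sequence, the forecast that C7-H7 would change before O2-H7 along the path stays open: the calculation does not settle it.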